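What happens to the bonds in the step `C1C[C@]2(CC[C@@]1(CC2)c1ccc(cc1)C1=Nc2c(ncnc2OC1(C)C)N)[CH:3]C.[CH:1](=[CH2:6])C#N>>n1cnc(N)c2N=C(C(Oc21)(C)C)c1ccc([C@]23CC[C@](CC3)([C@@H:3]([CH2:6][CH:1]C#N)C)CC2)cc1`, how high is its barrier, and where does the step finish?

C3-C6 is the bond to be made, between the substrate and the acrylonitrile, and no bond has to break. C6-C1 drops from a double to a single bond. In kind, the step is an attack of a carbon radical on an alkene that bears an acceptor group.

The drawn groups come next. In the substrate C3 is the radical carbon. It carries a methyl group and one hydrogen, and it is bonded to a bridgehead of a bicyclic cage whose other bridgehead bears a benzene ring. In the acrylonitrile C6 is the methylene end, with two hydrogens, and C1 carries the cyano group and one hydrogen. In the product C6 is a methylene group between C3 and C1, and the unpaired electron stands on C1, next to the cyano group.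

How long is the new bond at the saddle point, and how far has C6-C1 stretched there? The optimised structure shows C3-C6 measuring 2.33 Å at the saddle and C6-C1 measuring 1.36 Å at the saddle point. The acrylonitrile side shows a C6-C1 length of 1.33 Å at the start of the path. The product shows C6-C1 measuring 1.49 Å at the path's end and C3-C6 measuring 1.55 Å in the path's last minimum.

How large is the barrier? On the energies, the scale is gas-phase free energy (low modes treated after Grimme, at 298 K and 1 atm), from the two partners' complex. Energies and coordinates are those of the neural network potential OrbMol v2. The computed step has a barrier of 7.5 kcal/mol. Only one starting arrangement and conformer of the partners was followed.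

Where does the step finish? The calculation finds a -20.4 kcal/mol reaction energy from start to end of the path. The potential was built to copy ωB97M-V in def2-TZVPD.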